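The question is how `C/[N+:2]([CH2-:9])=[CH:3]/C.[CH2:7]=[CH2:4]>>C[N:2]1[CH2:9][CH2:4][CH2:7][C@H:3]1C` runs along its path: which bonds change, where the transition state lies, and how the bonds change relative to one another.

At the reactant end of the path stand two molecules. One is `C/[N+:2]([CH2-:9])=[CH:3]/C`. Its N2 carries a formal positive charge and a methyl group, and it is joined to C3 by a double bond and to C9 by a single bond. C9 is a methylene end with a formal negative charge, and C3 carries one hydrogen and a methyl group. The other molecule is `[CH2:7]=[CH2:4]`, with a double bond between C7 and C4 and only hydrogens besides. As drawn, from left to right, this step is a 1,3-dipolar cycloaddition of an azomethine ylide to an alkene.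

The drawn product is `C[N:2]1[CH2:9][CH2:4][CH2:7][C@H:3]1C`. Its ring has five atoms, in the order N2, C9, C4, C7, C3, and the two methyl groups stay where they were, one on N2 and one on C3. All atoms of the two molecules end up in the one product. Comparing the two sides of the drawing, C3-C7 is a new bond and C9-C4 is a new bond. C3-N2 drops to a single bond, and C7-C4 drops to a single bond. The formal charges on N2 and C9 are gone from the drawing of the product.

Two conventions come next. The setting, unless another is named: electronic energy, B3LYP-D3(BJ)/def2-SVP, the gas phase, with a barrier measured from the complex of the two partners. The charges are IAO charges and the bond orders are of Wiberg's kind, in the IAO basis.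

Where on the path does the transition state lie? The transition state is reached at 30% of the stretch of the path in which the bonds change. The new ring needs C3 to meet C7 and C9 to meet C4, so these two pairs are the atoms to look at. 30% of the way along the stretch of the path in which the bonds change, the electronic energy at B3LYP-D3(BJ)/def2-SVP in the gas phase lies 2.5 kcal/mol above the complex of the two partners; C3-C7 measures 2.44 Å (bond order 0.26), C9-C4 measures 2.50 Å (0.27). The calculation gives a 2.5 kcal/mol barrier above the complex of the two partners, in electronic energy at B3LYP-D3(BJ)/def2-SVP in the gas phase. Recomputed on the same geometry, the step has a 3.9 kcal/mol barrier above the complex of the two partners, in electronic energy at ωB97M-V/def2-TZVP//B3LYP-D3(BJ)/def2-SVP in the gas phase.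

How far have the forming bonds C3-C7 and C9-C4 come at the transition state? The two forming bonds have made 23% of their change in bond order at the transition state, on average: by that measure (under 40% early, over 60% late) it is early; where it lies on the way, in per cent of the stretch, is another measure. Which of the two stands further along there? C3-C7 and C9-C4 are about equally far along at the transition state. Do C3-C7 and C9-C4 change together or one after the other? Along the path C3-C7 and C9-C4 change together. Each bond also has a midpoint of its own change to place on the path. C3-C7 reaches half of its change at 51% of the stretch of the path in which the bonds change, and C9-C4 reaches half of its change at 51% of that stretch. Along the path the bonds change in one stage.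

Past the barrier, C3 with C7 and C9 with C4 are again the pairs to look at. 96% of the way along the stretch of the path in which the bonds change, the electronic energy at B3LYP-D3(BJ)/def2-SVP in the gas phase lies 45.7 kcal/mol below the complex of the two partners; C3-C7 measures 1.73 Å (bond order 0.91), C9-C4 measures 1.76 Å (0.92). The point at 96% of that stretch is not the path's end: its energy stands 13.3 kcal/mol above the minimum at the product end of the path. The calculation assigns the step a reaction energy that comes to -59.0 kcal/mol between the minima at the two ends of the path, in electronic energy at B3LYP-D3(BJ)/def2-SVP in the gas phase.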